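`O=c1o[cH:6][cH:3][cH:1][cH:2]1.COC(OC)[CH:8]=[CH2:5]>>COC(OC)[C@H:8]1[C@@H:2]2C(=O)O[C@@H:6]([CH:3]=[CH:1]2)[CH2:5]1`

`O=c1o[cH:6][cH:3][cH:1][cH:2]1.C1CC1[CH:8]=[CH2:5]>>O=C1O[C@@H:6]2[CH:3]=[CH:1][C@H:2]1[C@@H:8](C1CC1)[CH2:5]2`

The two reactions drawn here belong to one class: read from left to right, each is a Diels-Alder reaction of a 2-pyrone with an alkene.

Both the dimethoxymethyl member and the cyclopropyl member start from the same pyrone, a six-membered ring that holds a ring oxygen and a carbonyl group. Its four remaining ring carbons carry two double bonds, C2-C1 and C3-C6, joined through the single bond C1-C3. C2 stands next to the carbonyl carbon and C6 next to the ring oxygen. The partner in each case is a terminal alkene with the double bond C8-C5, where C5 is the methylene end and C8 bears one hydrogen and the substituent. In both reactions two bonds form, C2-C8 and C6-C5, and nothing is split off. C2-C1 drops to a single bond, C3-C6 drops to a single bond and C8-C5 drops to a single bond, while C1-C3 rises to a double bond. The one change between the members is the group on C8, an atom that gains a bond: in the dimethoxymethyl member a carbon carrying two methoxy groups and a hydrogen, in the cyclopropyl member a three-membered carbon ring attached through one of its carbons. Each product is a bridged bicyclic lactone: a new six-membered carbon ring with the ester unit as a bridge across it. The substituent stays on C8, which is now bonded to C2 and C5.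

Which barrier is the lower is said only for gaps over 1.0 kcal/mol; either member's barrier starts from the separated molecules; all barriers here are electronic energies in the gas phase; one set of geometries, from B3LYP-D3(BJ)/def2-SVP, serves both levels.

At B3LYP-D3(BJ)/def2-SVP the barrier is 14.6 kcal/mol for the dimethoxymethyl member and 16.4 kcal/mol for the cyclopropyl member: the two lie 1.8 kcal/mol apart, and the dimethoxymethyl member has the lower barrier.

For the dimethoxymethyl member the barrier at ωB97M-V/def2-TZVP is 19.2 kcal/mol, for the cyclopropyl member it is 20.4 kcal/mol; the gap is 1.2 kcal/mol, and the lower barrier is the dimethoxymethyl member's.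

The barriers move by +4.6 kcal/mol for the dimethoxymethyl member and by +4.0 kcal/mol for the cyclopropyl member between B3LYP-D3(BJ)/def2-SVP and ωB97M-V/def2-TZVP; taken as the cyclopropyl member's barrier less the dimethoxymethyl member's, the gap is +1.8 kcal/mol at B3LYP-D3(BJ)/def2-SVP and +1.2 kcal/mol at ωB97M-V/def2-TZVP, a move of 0.6 kcal/mol.

For the 178 pairs counted in this class, which 125 reactions make up, by size, the median move is 4.4 kcal/mol for a barrier and 0.5 kcal/mol for a gap, and eight gaps of ten move by 1.1 kcal/mol or less; the order that is called at B3LYP-D3(BJ)/def2-SVP, in 128 pairs, stands at ωB97M-V/def2-TZVP in 114, is turned round in 1 and is too close to call in 13; this pair is among those counted.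

With a further pair of the class in view, the gap at ωB97M-V/def2-TZVP is usually found within 1.1 kcal/mol of the gap at B3LYP-D3(BJ)/def2-SVP; a single barrier is another matter: its median move, 4.4 kcal/mol, is at least twice the gap's, 0.5 kcal/mol; these numbers are on the change of level alone, not on how true either level is.

For this pair the gap's move is 0.6 kcal/mol: within the 1.1 kcal/mol of eight in ten; the pair's order holds: the dimethoxymethyl member has the lower barrier at B3LYP-D3(BJ)/def2-SVP and at ωB97M-V/def2-TZVP.

How often such an estimate holds was counted on some computed cases of the class; for further cases it may hold less often.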